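`Fc1ccc([N:4]=[N+:8]=[N-:6])cc1.N#CC[CH:3]=[CH2:5]>>N#CC[C@H:3]1[N:6]=[N:8][N:4](c2ccc(F)cc2)[CH2:5]1`

`C=CC[N:4]=[N+:8]=[N-:6].N#CC[CH:3]=[CH2:5]>>C=CC[N:4]1[N:8]=[N:6][C@@H:3](CC#N)[CH2:5]1`

The pair shown is made of two reactions of a single class: each time, from left to right as drawn, a 1,3-dipolar cycloaddition of an azide to an alkene.

The single change between the two structures is the group on N4: a 4-fluorophenyl group in the 4-fluorophenyl member, an allyl group in the allyl member. On the left-hand side of each member stand two molecules. One is the azide, a chain of the three nitrogen atoms N4, N8 and N6, drawn with double bonds N4-N8 and N6-N8 and with formal charges on N8 and N6. The other is the alkene, whose double bond joins the terminal methylene carbon C5 to C3, and C3 carries a cyanomethyl group. On the right-hand side of each member stands one molecule, a five-membered ring of N4, N8, N6, C3 and C5. Two bonds are new there: N4-C5 and N6-C3. N4-N8 drops to a single bond, and C5-C3 drops to a single bond. The formal charges on N8 and N6 are gone. The changed group sits directly on N4, an atom whose bonds change, on both sides of each reaction: at the end of the azide chain on the left, and on the ring nitrogen bonded to C5 on the right. In the 4-fluorophenyl member a ring carbon of the group is bonded to N4, and the fluorine stands at the ring position opposite that carbon. In the allyl member a methylene carbon of the group is bonded to N4, and the group's carbon-carbon double bond begins at the next atom.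

Lower means further towards the negative; at 1.0 kcal/mol or less apart, two reaction energies are too close to call; reactants and products keep their gas-phase structures, and the solvent model is applied to these in a single-point calculation; for both members the reaction energy is taken between the separate, relaxed molecules of the two sides, right-hand side less left-hand side; neither the kind of energy nor the level changes: each number is an electronic reaction energy at B3LYP-D3(BJ)/def2-SVP.

Taken in the gas phase, the reaction energy is -28.9 kcal/mol in the 4-fluorophenyl member's case and -30.7 kcal/mol in the allyl member's; the two differ by 1.8 kcal/mol, with the allyl member the lower.

In a conductor-like polarizable continuum model of acetonitrile, -30.6 kcal/mol is computed as the reaction energy of the 4-fluorophenyl member, -32.2 kcal/mol as that of the allyl member: the allyl member is lower in reaction energy by 1.6 kcal/mol.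

The allyl member's reaction energy less the 4-fluorophenyl member's equals the energy of an exchange on paper, in which the allyl member's reaction runs forwards and the 4-fluorophenyl member's backwards.

The step from the gas phase to the conductor-like model of acetonitrile changes the reaction energy of the 4-fluorophenyl member by -1.7 kcal/mol and that of the allyl member by -1.5 kcal/mol; the difference between the two changes by 0.2 kcal/mol, from -1.8 kcal/mol to -1.6 kcal/mol.

The count for this class covers 837 pairs built from 758 reactions: a pair's difference changes by a median of 0.5 kcal/mol, against 1.0 kcal/mol for a reaction energy alone, both as sizes; in eight pairs out of ten the change is 1.3 kcal/mol or less; a lower member can be named in the gas phase in 574 pairs: in the conductor-like model of acetonitrile the same member is lower in 505, the other in 8, and the call is too close in 61; the pairs counted for the class include this pair.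

For a pair of the class that was not counted, carry the difference in the gas phase over unchanged; eight times out of ten the difference in the conductor-like model of acetonitrile lies within 1.3 kcal/mol of that; the lower member stays the lower in 505 of 574 pairs that can be ranked; one reaction energy alone shifts by 1.0 kcal/mol in the median, at least double the 0.5 kcal/mol of a difference; the counts compare one setting with the other and give no verdict on the continuum model.

In this pair the difference changes by 0.2 kcal/mol, within the rule's 1.3 kcal/mol; and the allyl member keeps the lower reaction energy from the gas phase to the conductor-like model of acetonitrile.

How often such an estimate holds was counted on some computed cases of the class; for further cases it may hold less often.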